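`N[C@@H:8]([CH2:3]O)[CH2:6][O:7]O>>N[C@H:8]([O:7]O)[CH2:6][CH2:3]O` is the first reaction and `C[CH2:5]CC(N)(O)[CH:4]=[O:11]>>C[CH:5]1CC(N)(O)[CH:4]1[OH:11]` the second reaction of the case discussed in this section. Do the barrier of a hydroperoxide that exchanges two groups across a carbon-carbon bond and the barrier of an aldehyde that closes a carbocycle while a hydrogen passes to its oxygen lie close to each other, both in electronic energy and in free energy?

The reactant of the first reaction, `N[C@@H:8]([CH2:3]O)[CH2:6][O:7]O`, is an open chain of three carbon atoms built around C8. C8 is a stereocentre and carries four different things: an amino group, a hydrogen atom, the hydroxymethyl group whose carbon is C3, and the methylene carbon C6. C6 in turn holds the hydroperoxy group through O7, and the outer oxygen of the hydroperoxy group bears a hydrogen. Four bonds change. C6-C3 forms and C8-O7 forms; C8-C3 breaks and C6-O7 breaks. The carbon atoms C8 and C6 stay joined, and across their link the two groups trade places: the hydroxymethyl carbon C3 leaves C8 for C6, and the hydroperoxy oxygen O7 leaves C6 for C8. The reacting atoms C8, C3, C6 and O7 form a ring of four atoms at the saddle point. The product, `N[C@H:8]([O:7]O)[CH2:6][CH2:3]O`, is again an open chain. C8 now bears the amino group and the hydroperoxy group on one carbon, and C6 and C3 make up a two-carbon arm that ends in the hydroxyl group. The oxygen-oxygen bond, the amino group and the hydroxyl group are found unchanged on both sides of the arrow, and every hydrogen atom stays on the atom that held it at the start.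

The reactant of the second reaction, `C[CH2:5]CC(N)(O)[CH:4]=[O:11]`, is an aldehyde with a chain of five carbon atoms. C4 is the aldehyde carbon, doubly bonded to O11. Its neighbour is a carbon free of hydrogen that carries an amino group and a hydroxyl group side by side. Then comes an unlabelled methylene group, then C5, a methylene carbon that holds H5 and is capped by the methyl group. C5-C4 forms and O11-H5 forms; C5-H5 breaks, and C4-O11 drops to a single bond. The reacting atoms C5, C4, O11 and H5 form a ring of four atoms at the saddle point. In the product, `C[CH:5]1CC(N)(O)[CH:4]1[OH:11]`, the chain has closed on itself. The new carbocycle counts four carbon atoms. What was the carbonyl oxygen O11 is a hydroxyl oxygen at the end, with the former H5 on it; the product has two hydroxyl groups and the reactant one.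

Side by side, the drawings show several shared features. Each molecule bears an amino group and a hydroxyl group, each reaction forms two bonds, and in each the reacting atoms form a ring of four atoms at the saddle point. The drawings also show where the two reactions part. A peroxide link is present in the first reaction alone. The first reaction stays acyclic and keeps its functional groups, merely placed anew; the second reaction makes a carbocycle and turns a carbonyl group into a hydroxyl group. Two bonds break in the first reaction, one in the second reaction, where a further bond drops from double to single. The four reacting atoms are three carbons and an oxygen in the first reaction, and two carbons, an oxygen and a hydrogen in the second reaction. Read off the drawings, one or more of the bonds that form or break in the second reaction end at a hydrogen atom, in the first reaction none does; both start from one molecule and end as one.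

The level is ωB97M-V/def2-TZVP on geometries from B3LYP-D3(BJ)/def2-SVP in the gas phase throughout; each barrier is counted from the minimum at the reactant end of the path. A frequency calculation at B3LYP-D3(BJ)/def2-SVP gives the zero-point and thermal terms; the temperature is 298.15 K. The first reaction's barrier in kcal/mol: electronic energy 83.4; with zero-point energy 79.8; enthalpy 80.0; free energy (harmonic, 1 atm) 79.8; free energy (low modes after Grimme, 1 M) 79.7. From electronic energy to free energy, the second reaction's barrier in kcal/mol reads 83.0 (electronic energy), 79.8 (zero-point energy added), 79.2 (enthalpy), 80.8 (free energy, harmonic, 1 atm), 80.5 (free energy, low modes after Grimme, 1 M). A move of the standard state from 1 atm to 1 M changes neither free-energy barrier: one species goes in and one saddle point comes out in each reaction. What is left of the last step once the standard state is set aside, about -0.2 in the first reaction and about -0.3 kcal/mol in the second, is the low modes' treatment after Grimme.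

For the exchange of two groups across a carbon-carbon bond and the closure of a carbocycle with a hydrogen shift, the two barriers lie within 1.0 kcal/mol of each other at both ends of the series, in electronic energy and in free energy (low modes after Grimme, 1 M). Going from the rearranging hydroperoxide to the cyclising aldehyde, zero-point energy shifts the first reaction's barrier by -3.6 and the second's by -3.2 kcal/mol: the two steps are about the same. Bonds to hydrogen can be counted off the drawings of the two reactants, and above 2,500 cm-1 the first reaction has nine modes in the reactant and nine at the saddle point, the second eleven and ten; in both the first count equals the number of bonds to hydrogen atoms. C5-H5 breaks and O11-H5 forms in the second reaction, and the modes above 2,500 cm-1 move the first reaction's barrier by +0.3 and the second's by -4.5 kcal/mol: the second reaction's part is the lower by 4.8 kcal/mol; all other modes together move the first's by -3.9 and the second's by +1.3 kcal/mol. Set beside many other computed reactions, in 79 of 100 pairs of this kind the zero-point step is the lower where a hydrogen is among the atoms whose bonds form or break; in this pair the two steps are about the same. As a rearrangement of heavy atoms through a ring of four, the hydroperoxide has its own reference group: among the 2,894 reactions from one molecule with no hydrogen among the atoms whose bonds form or break, whose changing bonds close a ring of four, the zero-point step has a median of -1.9 and its first and last tenth at -3.3 and -0.8 kcal/mol: the first reaction's, -3.6 kcal/mol, lies below the first. The aldehyde, whose H5 passes from C5 to O11, has another: -3.2 kcal/mol is the second reaction's zero-point step; the 345 reactions from one molecule, where a hydrogen goes from carbon to oxygen, have a median of -4.1, with the first tenth at -5.2 and the last at -2.9 kcal/mol: it lies between the two tenths.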